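In `C[C:6]#[N+:5][CH-:7]/[C:2](C)=[N:9]/c1cc(F)cc(F)c1>>C[c:6]1[n:5][cH:7][c:2](C)[n:9]1-c1cc(F)cc(F)c1` the bond to make is C6-N9, and no bond has to be broken outright. The step drawn here, read from left to right, is a ring closure of a C-imidoyl nitrile ylide to an imidazole. The left side is one open-chain molecule, and its five reacting atoms lie along the chain in the sequence C6, N5, C7, C2, N9. The nitrile ylide part takes in the first three of these: C6-N5 is drawn as a triple bond, N5 carries a formal plus charge and C7 a formal minus charge. The imidoyl part holds C2-N9, drawn as a double bond, and C7-C2 is drawn as a single bond. The right side is also one molecule, a neutral imidazole whose five-membered ring is made of those five atoms. C6-N9 closes that ring by joining the two ends of the chain. In the drawn product C6-N5 drops to a double bond, C7-C2 rises to a double bond and C2-N9 drops to a single bond. Neither N5 nor C7 bears a formal charge there. C6 and C2 each carry a methyl group, C7 carries one hydrogen, and N9 carries a phenyl ring with fluorine at both meta positions. The class is one in which one molecule becomes another; everything here is at B3LYP-D3(BJ)/def2-SVP in the gas phase, the geometries and harmonic frequencies too; both reaction energies are taken between the reactant and the product, each at its lowest located minimum, the reactant side's energy being taken off the product side's. In electronic energy the reaction energy is -54.8 kcal/mol, with zero-point energy -52.0 kcal/mol: this step's correction comes to +2.8 kcal/mol. Every vibration keeps some energy even at absolute zero, its zero-point energy; as many molecules leave as entered, and what changes is how stiff the vibrations are. Leaving the class aside and counting all 14,077 computed steps in which one molecule becomes another, none larger than 26 non-hydrogen atoms, the corrections have their median at 0.0 kcal/mol; -0.9 kcal/mol to +1.8 kcal/mol holds four in five; where no class is known, nothing is added to the electronic reaction energy; keep a margin of 1.8 kcal/mol. +3.0 kcal/mol is the median correction of 43 counted steps of this one class; four in five of them lie from +2.7 kcal/mol to +3.3 kcal/mol; this step lies inside that range. The finer rule puts the reaction energy with zero-point energy of a further step of the class at its electronic reaction energy plus 3.0 kcal/mol, margin 0.3 kcal/mol, as far as that range reaches from the median; neither margin says how accurate a reaction energy is at this level: each measures the spread of the correction. On this step the coarser rule adds nothing: -54.8 kcal/mol against -52.0 kcal/mol computed, 2.8 kcal/mol apart, outside the coarser rule's margin of 1.8 kcal/mol. By the class's rule the estimate is -54.8 kcal/mol plus 3.0 kcal/mol, or -51.8 kcal/mol: a gap of 0.2 kcal/mol to the computed -52.0 kcal/mol, inside that rule's margin of 0.3 kcal/mol; the nearer estimate is the class's. With the geometries unchanged, a better level, ωB97M-V/def2-TZVP, gives this step an electronic reaction energy of -61.8 kcal/mol.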